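I start from the drawing: `F[C:8]1=[CH:6][C@@H:3](c2ccccc2)[N:9]=[N:7][CH2:5]1>>F[C:8](/[CH:6]=[CH:3]\c1ccccc1)=[CH2:5].[N:9]#[N:7]`. C3 carries the phenyl ring and is bonded to N9. C5 is a methylene end bonded to N7. The fluorine atom sits on C8, which is bonded to C5 and to C6. C6 bears one hydrogen and links C8 to C3. The ring as drawn has six atoms, with N7 and N9 joined by a double bond.

Now I count the changes. Two bonds break: C3-N9 and C5-N7. N7-N9 goes from a double bond to a triple bond and leaves as dinitrogen. C3-C6 rises to a double bond. C8-C5 rises to a double bond. C6-C8 drops to a single bond.

The step drawn here, read from left to right, is a retro-Diels-Alder loss of dinitrogen from a 3,6-dihydropyridazine to a diene.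

The saddle point of this step and the minima on both sides were optimised at B3LYP-D3(BJ)/def2-SVP, in the gas phase. Every other level I use is a single point on those geometries. I have three questions. How high is the barrier at each level? How large is the reaction energy at each level? How far does each barrier differ from the one at the level of the geometries?

I need a zero for the energies. Unless something else is named, an energy here is an electronic energy at B3LYP-D3(BJ)/def2-SVP in the gas phase, and a barrier is counted from the reactant at its lowest located minimum. I commit to a starting value: the saddle point comes with a 9.1 kcal/mol barrier in electronic energy above the reactant at its lowest located minimum at B3LYP-D3(BJ)/def2-SVP in the gas phase. What comes out when only the basis set changes? I get a 7.6 kcal/mol barrier in electronic energy above the reactant at its lowest located minimum at B3LYP-D3(BJ)/def2-TZVP//B3LYP-D3(BJ)/def2-SVP in the gas phase. Next I take up a pair of levels. The first of the pair brings an 11.4 kcal/mol barrier in electronic energy above the reactant at its lowest located minimum at M06-2X/6-311+G(d,p)//B3LYP-D3(BJ)/def2-SVP in the gas phase. The second of the pair brings an 11.7 kcal/mol barrier in electronic energy above the reactant at its lowest located minimum at M06-2X/def2-TZVP//B3LYP-D3(BJ)/def2-SVP in the gas phase. One level remains on my list, and it brings a 13.3 kcal/mol barrier in electronic energy above the reactant at its lowest located minimum at ωB97X-D/6-311+G(d,p)//B3LYP-D3(BJ)/def2-SVP in the gas phase.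

Now I turn to the far end of the step, where the diene and dinitrogen stand apart. I begin with a -34.9 kcal/mol reaction energy in electronic energy between the separate, relaxed molecules of the two sides at B3LYP-D3(BJ)/def2-SVP in the gas phase. With the basis set changed, I note a -40.1 kcal/mol reaction energy in electronic energy between the separate, relaxed molecules of the two sides at B3LYP-D3(BJ)/def2-TZVP//B3LYP-D3(BJ)/def2-SVP in the gas phase. The pair of levels comes next, starting with a -37.7 kcal/mol reaction energy in electronic energy between the separate, relaxed molecules of the two sides at M06-2X/6-311+G(d,p)//B3LYP-D3(BJ)/def2-SVP in the gas phase. Its second member brings a -39.3 kcal/mol reaction energy in electronic energy between the separate, relaxed molecules of the two sides at M06-2X/def2-TZVP//B3LYP-D3(BJ)/def2-SVP in the gas phase. I close this list with a -34.7 kcal/mol reaction energy in electronic energy between the separate, relaxed molecules of the two sides at ωB97X-D/6-311+G(d,p)//B3LYP-D3(BJ)/def2-SVP in the gas phase.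

Back to the barriers, and to my third question. I keep the same order of levels and measure each against my starting value. For the basis set change, in electronic energy in the gas phase, the change from B3LYP-D3(BJ)/def2-SVP to B3LYP-D3(BJ)/def2-TZVP//B3LYP-D3(BJ)/def2-SVP lowers the barrier, counted from the reactant at its lowest located minimum, by 1.5 kcal/mol. For the next level, in electronic energy in the gas phase, the change from B3LYP-D3(BJ)/def2-SVP to M06-2X/6-311+G(d,p)//B3LYP-D3(BJ)/def2-SVP raises the barrier, counted from the reactant at its lowest located minimum, by 2.3 kcal/mol. For the level after it, in electronic energy in the gas phase, the change from B3LYP-D3(BJ)/def2-SVP to M06-2X/def2-TZVP//B3LYP-D3(BJ)/def2-SVP raises the barrier, counted from the reactant at its lowest located minimum, by 2.6 kcal/mol. For the remaining level, in electronic energy in the gas phase, the change from B3LYP-D3(BJ)/def2-SVP to ωB97X-D/6-311+G(d,p)//B3LYP-D3(BJ)/def2-SVP raises the barrier, counted from the reactant at its lowest located minimum, by 4.2 kcal/mol.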